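In `C[C:8](=O)[O:4]/[C:5](C)=[CH:3]\[C:7](c1cccc(F)c1)=[O:6]>>C[C:8](=O)[O:6]/[C:7](c1cccc(F)c1)=[CH:3]\[C:5](C)=[O:4]`, the bond O6-C8 has to form and the bond O4-C8 has to break. The step drawn here, read from left to right, is a 1,5-shift of an acyl group between the two oxygens of an enol ester of a 1,3-dicarbonyl compound. On the left, C8 is attached through O4 to C5, which carries a methyl group and a double bond to C3; C3 is joined to C7, which carries the fluorophenyl ring and the carbonyl oxygen O6. On the right, C8 stands on O6, and C5, still bearing its methyl group, is the carbonyl carbon. The skeleton between the two oxygens changes with this transfer: C7-C3 rises to a double bond, C5-O4 rises to a double bond, O6-C7 drops to a single bond and C3-C5 drops to a single bond. C8 keeps its methyl group and its own carbonyl oxygen throughout.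

How high is the saddle point of this transfer, and from which minimum is that height taken? How far does the value move when the energy method changes on the same geometries, and when a continuum medium replaces the gas phase? Where does the step end relative to its start?

Any quoted value depends on a convention: barriers are counted from the reactant at its lowest located minimum; unless something else is named they are given in electronic energy, in the gas phase, at ωB97M-V/def2-TZVP//B3LYP-D3(BJ)/def2-SVP. On that footing the calculation has a barrier of 13.8 kcal/mol in electronic energy above the reactant at its lowest located minimum at ωB97M-V/def2-TZVP//B3LYP-D3(BJ)/def2-SVP in the gas phase. The path's own end offers a second starting point. From it the calculation reaches a barrier of 13.8 kcal/mol in electronic energy above the minimum at the reactant end of the path at ωB97M-V/def2-TZVP//B3LYP-D3(BJ)/def2-SVP in the gas phase.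

Now the structures stay as they are and the energy is evaluated anew. With the saddle point and the minima on both sides kept as optimised at B3LYP-D3(BJ)/def2-SVP, the barrier in electronic energy above the reactant at its lowest located minimum in the gas phase comes to 12.0 kcal/mol at B3LYP-D3(BJ)/def2-SVP, 11.5 kcal/mol at B3LYP/6-31G(d), 14.7 kcal/mol at ωB97X-D/def2-SVP, 14.5 kcal/mol at ωB97X-D/def2-TZVP and 13.8 kcal/mol at ωB97M-V/def2-TZVP. Each of these values can also be read against the level on which the geometries were optimised, and three such comparisons are available. Here, set against B3LYP-D3(BJ)/def2-SVP, B3LYP/6-31G(d)//B3LYP-D3(BJ)/def2-SVP moves the barrier, counted from the reactant at its lowest located minimum, by 0.5 kcal/mol, which counts as about the same, both in electronic energy in the gas phase. Next, set against B3LYP-D3(BJ)/def2-SVP, ωB97X-D/def2-SVP//B3LYP-D3(BJ)/def2-SVP raises the barrier, counted from the reactant at its lowest located minimum, by 2.7 kcal/mol, both in electronic energy in the gas phase. Then, set against B3LYP-D3(BJ)/def2-SVP, ωB97X-D/def2-TZVP//B3LYP-D3(BJ)/def2-SVP raises the barrier, counted from the reactant at its lowest located minimum, by 2.5 kcal/mol, both in electronic energy in the gas phase.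

The medium comes last, with two continuum models for each of two solvents. For the polar nitrile solvent, going from the gas phase to a conductor-like polarizable continuum model of acetonitrile at B3LYP-D3(BJ)/def2-SVP, in electronic energy, moves the barrier, counted from the reactant at its lowest located minimum, by 0.5 kcal/mol, which counts as about the same, and going from the gas phase to the SMD (solvation model based on density) continuum model of acetonitrile at B3LYP-D3(BJ)/def2-SVP, in electronic energy, moves the barrier, counted from the reactant at its lowest located minimum, by 0.0 kcal/mol, which counts as about the same. For the aromatic solvent, going from the gas phase to a conductor-like polarizable continuum model of toluene at B3LYP-D3(BJ)/def2-SVP, in electronic energy, moves the barrier, counted from the reactant at its lowest located minimum, by 0.2 kcal/mol, which counts as about the same, and going from the gas phase to the SMD (solvation model based on density) continuum model of toluene at B3LYP-D3(BJ)/def2-SVP, in electronic energy, moves the barrier, counted from the reactant at its lowest located minimum, by 0.2 kcal/mol, which counts as about the same.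

That leaves the far end of the path, where the acyl group stands on O6. The step ends with a reaction energy in electronic energy between the minima at the two ends of the path at B3LYP-D3(BJ)/def2-SVP in the gas phase that comes to 0.3 kcal/mol. The step has a reaction energy in electronic energy between the minima at the two ends of the path at ωB97M-V/def2-TZVP//B3LYP-D3(BJ)/def2-SVP in the gas phase that comes to 0.4 kcal/mol.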